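Let me read the drawing before anything else. `c1ccc([C:5]#[N+:9][CH2-:7])cc1.C[C:3]#[CH:6]>>C[C:3]1=[CH:6][C:5](c2ccccc2)=[N:9][CH2:7]1`. On the left, C5 carries the phenyl ring and is triply bonded to N9. N9 bears a positive formal charge and is joined to C7. C7 is a methylene end with a negative formal charge. In the other molecule, C3 carries a methyl group, C6 carries one hydrogen, and these two carbons share a triple bond.

Now the right side. C5-C6 forms. C7-C3 forms. That gives two new bonds and closes a ring of five atoms: C3, C6, C5, N9 and C7. The phenyl ring stays on C5, the methyl group stays on C3, and both formal charges are gone. C3 and C6 are joined by a double bond in the product, and C5 and N9 are too.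

The step drawn here, read from left to right, is a 1,3-dipolar cycloaddition of a nitrile ylide to an alkyne.

I have the structures, so I turn to the energy. The saddle point and the minima on both sides were optimised at B3LYP-D3(BJ)/def2-SVP, and each other level is a single point on those geometries. How high is the barrier at each level? What is the reaction energy at each? How far does each level stand from the level of the geometry?

Unless something else is named, an energy here is an electronic energy at B3LYP-D3(BJ)/def2-SVP in the gas phase and a barrier is counted from the separated molecules. I start with the level of the geometry, where the step has a barrier of 7.7 kcal/mol above the separated molecules, in electronic energy at B3LYP-D3(BJ)/def2-SVP in the gas phase. Now I change the functional and keep the basis set. The step has a barrier of 6.9 kcal/mol above the separated molecules, in electronic energy at PBE0-D3(BJ)/def2-SVP//B3LYP-D3(BJ)/def2-SVP in the gas phase. Next I change both the functional and the basis set. The step has a barrier of 10.6 kcal/mol above the separated molecules, in electronic energy at ωB97M-V/def2-TZVP//B3LYP-D3(BJ)/def2-SVP in the gas phase.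

Now the far end of the step, the product against the two separate reactants. I keep the order of levels. The calculation puts the step at a -92.7 kcal/mol reaction energy between the separate, relaxed molecules of the two sides, in electronic energy at B3LYP-D3(BJ)/def2-SVP in the gas phase. The next level brings a -103.4 kcal/mol reaction energy between the separate, relaxed molecules of the two sides, in electronic energy at PBE0-D3(BJ)/def2-SVP//B3LYP-D3(BJ)/def2-SVP in the gas phase. The third brings a -95.6 kcal/mol reaction energy between the separate, relaxed molecules of the two sides, in electronic energy at ωB97M-V/def2-TZVP//B3LYP-D3(BJ)/def2-SVP in the gas phase.

Back to the barrier, and to the gap between levels, one level at a time. With B3LYP-D3(BJ)/def2-SVP as the reference, PBE0-D3(BJ)/def2-SVP//B3LYP-D3(BJ)/def2-SVP moves the barrier, counted from the separated molecules, by no more than 0.8 kcal/mol, in electronic energy in the gas phase: the two values count as about the same. One level remains. With B3LYP-D3(BJ)/def2-SVP as the reference, ωB97M-V/def2-TZVP//B3LYP-D3(BJ)/def2-SVP gives a barrier, counted from the separated molecules, that is 2.9 kcal/mol higher, in electronic energy in the gas phase.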